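How high is the barrier for this step on cobalt, and what does the metal look like on the way over it? Here is the drawing to start from: `[CoH:3]<-1(<-[C-]#[O+])(<-[CH2:1]=[CH:5]1CN1CCC[C@H](C1=O)[C@H](O)c1cc2OCCOc2cc1)(<-[C-]#[O+])<-[C-:2]#[O+]>>[Co:3](<-[C-]#[O+])(<-[C-:2]#[O+])([C@H:5](CN1C(=O)[C@@H](CCC1)[C@H](O)c1cc2OCCOc2cc1)[CH3:1])<-[C-]#[O+]`

The drawing shows an insertion of an alkene into a cobalt-hydrogen bond that gives the branched alkyl. Start with what sits on the metal. In the starting complex Co3 holds three carbon monoxide ligands. Co3 also holds H3 and, side-on, the alkene C1-C5. C1 is the terminal carbon of that alkene, and C5 carries a methylene that leads to the nitrogen of a piperidinone ring. The ring carbon beside the carbonyl bears a secondary alcohol, and the alcohol carbon carries a benzodioxane group. In the product drawing C5 sits on Co3 as a secondary alkyl carbon, and C1 has become a methyl group. The atoms that move are H3, C1 and C5, with Co3 as their anchor, and the lactam and the benzodioxane ride along at the far end of the chain.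

The geometries and energies were produced by OrbMol v2, which is a neural network potential; OrbMol v2 approximates ωB97M-V/def2-TZVPD, and a small network taught at that level on like steps corrected energies and geometries alike.

The drawing leaves several things open. Does the alkene have to turn before H3 can reach C1? At the start the alkene is already lined up with the bond from Co3 to H3. Where does the carbon monoxide ligand at C2 stand relative to H3? On Co3, C2 starts opposite H3, and at the end it stands beside H3. What holds H3 once it sits on C1? At the end H3 and C1 are held by Co3 in an agostic contact that is not drawn.

Now follow the three points in order, starting with the bonds that change. C1-H3 forms while Co3-H3 and Co3-C1 turn into an agostic contact. C1-H3 is 1.63 Å in the transition structure and 1.16 Å at the end. At the saddle point Co3-H3 is 1.50 Å; it is 1.48 Å at the start and 1.75 Å at the end. Co3-C1 runs from 2.21 Å at the start to 2.12 Å at the saddle point and to 2.21 Å at the end. Co3-C5 runs from 2.08 Å at the transition state to 1.96 Å at the end. C5-C1 passes from 1.36 Å through 1.40 Å at the saddle to 1.50 Å. At the saddle point the angle C5-Co3-H3 comes to 89°, and the angle Co3-H3-C1 measures 85° in the transition state.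

Now back to the opening question. Barriers are counted from the starting minimum, in gas-phase electronic energy. The insertion needs a climb of 2.0 kcal/mol to the saddle point. The path was followed from one initial conformer. The end lies 7.1 kcal/mol below the start, and from there the step faces a return barrier of 9.1 kcal/mol. One barrier of the step, forward or back, is near the error of the method. The electronic energies include no zero-point energy, while a hydrogen moves in this step. All three points were treated as singlets. One arrangement of the ligands was computed. No other reactive group of the molecule was tried. This is a single step of the cycle, from a complex treated as already formed. The drawing fixed which carbon ends on cobalt, and the calculation did not choose it.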